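`C[CH:6]=[N+:1]=[N-:9].COC[C:4]#[N:2]`

What does swapping the methoxymethyl group on C4 for a trifluoromethyl group do to this ring-forming step?

The single change sits on C4: `COCC#N` carries a methoxymethyl group there, and `N#CC(F)(F)F` carries a trifluoromethyl group. The other reactant, `CC=[N+]=[N-]`, is the same in both members. Here is the methoxymethyl member with its reacting atoms labelled: `C[CH:6]=[N+:1]=[N-:9].COC[C:4]#[N:2]>>COC[C:4]1=[N:2][N:9]=[N:1][C@H:6]1C`.

Read it from the left. C6, which bears the methyl group, is joined to N1, and N1 to N9, with the plus charge on N1 and the minus charge on N9. C4 is triply bonded to N2. Two bonds form, C6-C4 and N9-N2, and they close a ring of five atoms: C4, N2, N9, N1 and C6. As drawn, C6-N1 drops to a single bond and C4-N2 to a double bond. The group we changed stands directly on an atom that gains a bond, and N2, its neighbour, gains the other new bond.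

Three questions are open. How high is the barrier in each member? What do the two new bonds look like at each transition state? Where does the step end?

We need numbers now, and a word on what they are: what follows is electronic energy at ωB97M-V/def2-TZVP on geometries from B3LYP-D3(BJ)/def2-SVP in the gas phase wherever nothing else is named, with each barrier counted from the separated molecules. In the calculation, from the methoxymethyl member to the trifluoromethyl member the barrier in electronic energy above the separated molecules at ωB97M-V/def2-TZVP//B3LYP-D3(BJ)/def2-SVP in the gas phase goes down by 7.2 kcal/mol, from 15.4 kcal/mol to 8.2 kcal/mol.

Take C6-C4 now, the bond at the carbon holding the group. The optimised structures show lengths of 2.01 Å for C6-C4 and 2.37 Å for N9-N2 at the transition state of the methoxymethyl member, beside lengths of 2.04 Å for C6-C4 and 2.42 Å for N9-N2 at the transition state of the trifluoromethyl member. To compare how far the bonds have come, note that bond orders are Wiberg bond orders in the IAO basis, at B3LYP-D3(BJ)/def2-SVP. Side by side, the two members are about the same in the C6-C4 distance, the mean share of their change in bond order that the two forming bonds have made and the synchronicity, all at the transition state.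

That leaves N9-N2, the bond at the neighbour of C4. N9-N2 at the transition state of the trifluoromethyl member, 2.42 Å, is longer than that bond at the transition state of the methoxymethyl member, 2.37 Å. As for the place of the saddle point along the path, the transition state is early in both members.

Now the end of the step, the finished ring: in the calculation, the reaction energy in electronic energy between the separate, relaxed molecules of the two sides at ωB97M-V/def2-TZVP//B3LYP-D3(BJ)/def2-SVP in the gas phase for the methoxymethyl member, -19.6 kcal/mol, is higher than that for the trifluoromethyl member, -25.6 kcal/mol.

Finally, set beside the first pair of barriers, the barrier in electronic energy above the separated molecules at B3LYP-D3(BJ)/def2-SVP in the gas phase for the methoxymethyl member, 11.6 kcal/mol, is higher than that for the trifluoromethyl member, 4.7 kcal/mol.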